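Two reactants, drawn side by side, differ in one group: the cyclopropyl one, `C[S@:9](=O)[O:5][CH2:1][C:4]#[C:6]C1CC1`, and the 3-chlorophenyl one, `C[S@@:9](=O)[O:5][CH2:1][C:4]#[C:6]c1cccc(Cl)c1`. Reading along the chain of either, S9 carries a methyl group and an oxygen with a double bond, and it holds on to O5. O5 sits on the methylene carbon C1, C1 is joined to C4, and C4 and C6 share the triple bond. The group that differs stands on C6, at the other end of that triple bond from C1: a three-membered carbon ring in one reactant, a benzene ring carrying chlorine in the other.

The step as drawn for the cyclopropyl member is `C[S@:9](=O)[O:5][CH2:1][C:4]#[C:6]C1CC1>>C[S@:9](=O)(=[O:5])[C:6](C1CC1)=[C:4]=[CH2:1]`. The sulfur moves across: C6-S9 forms, C1-O5 breaks, C4-C6 drops to a double bond, C4-C1 rises to a double bond and O5-S9 rises to a double bond. The 3-chlorophenyl member goes the same way, `C[S@@:9](=O)[O:5][CH2:1][C:4]#[C:6]c1cccc(Cl)c1>>C[S@@:9](=O)(=[O:5])[C:6](c1cccc(Cl)c1)=[C:4]=[CH2:1]`. The group that differs thus sits directly on an atom that gains a bond, and the bond that breaks starts at C1, two bonds away from C6.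

Three plain questions come off the drawing. How high is the barrier for each member? What happens to the distance at C6 when the ring there is swapped? And what happens to the distance at C1?

Now the energies: barriers are counted from the reactant at its lowest located minimum; unless something else is named they are given in electronic energy, in the gas phase, at ωB97M-V/def2-TZVP//B3LYP-D3(BJ)/def2-SVP. In the calculation, from the 3-chlorophenyl member to the cyclopropyl member the barrier in electronic energy above the reactant at its lowest located minimum at ωB97M-V/def2-TZVP//B3LYP-D3(BJ)/def2-SVP in the gas phase goes up by 6.4 kcal/mol, from 27.9 kcal/mol to 34.3 kcal/mol.

Next the transition states, beginning at C6, where the group sits and where the new bond has to form. C6-S9 at the transition state of the cyclopropyl member, 2.39 Å, is longer than that bond at the transition state of the 3-chlorophenyl member, 1.95 Å. The other end of the shift is C1-O5, the bond that has to break. C1-O5 at the transition state of the 3-chlorophenyl member, 1.60 Å, is shorter than that bond at the transition state of the cyclopropyl member, 2.01 Å.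

By bond order is meant the Wiberg bond order in the IAO basis, at B3LYP-D3(BJ)/def2-SVP. Which of the two bonds has come further in each member? At the transition state of the 3-chlorophenyl member, C6-S9 is further along than C1-O5, and at the transition state of the cyclopropyl member, C1-O5 is further along than C6-S9. Taking the two bonds as a pair, the mean share of their change in bond order that the two forming and breaking bonds have made at the transition state of the cyclopropyl member, 48%, is smaller than that at the transition state of the 3-chlorophenyl member, 54%. How evenly do they change? The synchronicity at the transition state of the 3-chlorophenyl member, 0.46, is smaller than that at the transition state of the cyclopropyl member, 0.77. And where on the path does each saddle point sit? The transition state is central in both members.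

At the end of the step stand the drawn products, and their energies against the reactants come next. The reaction energy in electronic energy between the separate, relaxed molecules of the two sides at ωB97M-V/def2-TZVP//B3LYP-D3(BJ)/def2-SVP in the gas phase for the 3-chlorophenyl member, -11.2 kcal/mol, and that for the cyclopropyl member, -12.0 kcal/mol, are about the same.

Does the C1-O5 distance at the transition state go along with the barrier here?

In this pair the lower barrier in electronic energy above the reactant at its lowest located minimum at ωB97M-V/def2-TZVP//B3LYP-D3(BJ)/def2-SVP in the gas phase goes with the shorter C1-O5 distance at the transition state.

A second pair of barriers comes from the geometry calculations. The barrier in electronic energy above the reactant at its lowest located minimum at B3LYP-D3(BJ)/def2-SVP in the gas phase for the 3-chlorophenyl member, 33.4 kcal/mol, and that for the cyclopropyl member, 34.3 kcal/mol, are about the same.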